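`[Cl:8][C:3][Cl:4].CCOC(C)(C)[C:7]#[CH:9]`

The reacting carbon C3 in `[Cl:8][C:3][Cl:4].CCOC(C)(C)[C:7]#[CH:9]>>CCOC(C)(C)[C:7]1=[CH:9][C@@:3]1([Cl:8])[Cl:4]` carries two chlorines, Cl4 and Cl8, and no other group. Of the two alkyne carbons, C9 is the terminal one and bears a hydrogen. C7 is joined to a quaternary carbon that bears two methyl groups and an ethoxy group, so the two ends of the triple bond differ as drawn. As drawn, from left to right, this step is an addition of a singlet carbene to an alkyne (a cyclopropene forms). The bonds C3-C7 and C3-C9 form, and C3, C7 and C9 make up the three-membered ring of the drawn cyclopropene.

The forecaster reasoned that the chlorines would moderate C3 as an electrophile, and it thought the alkyne a weaker donor than an alkene. The forecaster concluded that a real barrier should stand above the complex. It expected an unsymmetric attack. The forecaster argued that C7 would hold positive character better than C9 and that the terminal end would be more open. C3-C9 should therefore change before C3-C7. Since closing the ring should release much energy, the forecaster expected an early transition state. It also expected a path in two stages, with a first phase dominated by C3-C9 and a later phase in which C3-C7 forms.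

Energies are given in electronic energy at B3LYP-D3(BJ)/def2-SVP in the gas phase, unless something else is named, and a barrier is counted from the complex of the two partners. By bond order is meant the Wiberg bond order in the IAO basis.

At C3, the distances to C7 and C9 are the ones to watch: 2% into the stretch of the path in which the bonds change, the electronic energy at B3LYP-D3(BJ)/def2-SVP in the gas phase stands at 1.3 kcal/mol above the complex of the two partners; C3-C9 is 2.91 Å long (bond order 0.06), C3-C7 is 2.81 Å long (0.05).

Where on this stretch does the saddle point stand? The transition state lies at 41% of the stretch of the path in which the bonds change. The blind forecast that the transition state would be early holds: judged by how far the bond changes have come at the transition state, 26% on average (under 40% early, over 60% late), the transition state is early; the per cent of the stretch says where it lies on the way, which is another measure.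

How high is it? The calculation puts the climb at a 7.3 kcal/mol barrier in electronic energy above the complex of the two partners at ωB97M-V/def2-TZVP//B3LYP-D3(BJ)/def2-SVP in the gas phase. Beside it stands a 4.1 kcal/mol barrier in electronic energy above the complex of the two partners at B3LYP-D3(BJ)/def2-SVP in the gas phase. The blind forecast of 9.0 kcal/mol for the barrier in electronic energy above the complex of the two partners at B3LYP-D3(BJ)/def2-SVP in the gas phase came out 4.9 kcal/mol too high.

Do C3-C7 and C3-C9 change together or one after the other? C3-C7 and C3-C9 are about equally far along at the transition state. C3-C7 is half changed at 54% of the stretch of the path in which the bonds change, and C3-C9 is half changed at 58% of that stretch. The blind forecast that C3-C9 would change before C3-C7 along the path stays open: the calculation does not settle it.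

On the shape of the path, the forecast that the path would run in two stages does not hold: the path runs in one stage.

The atoms C3, C7 and C9 are then worth a second look: 99% into the stretch of the path in which the bonds change, the electronic energy at B3LYP-D3(BJ)/def2-SVP in the gas phase stands at 49.9 kcal/mol below the complex of the two partners; C3-C9 is 1.66 Å long (bond order 0.92), C3-C7 is 1.47 Å long (1.01).

The point at 99% of that stretch is not the path's end: its energy stands 19.4 kcal/mol above the minimum at the product end of the path. The calculation gives a reaction energy of -69.3 kcal/mol in electronic energy between the minima at the two ends of the path at B3LYP-D3(BJ)/def2-SVP in the gas phase.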